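`FC(F)(F)[C:9]#[N+:7][S-:3].FC(F)(F)[C:4]#[CH:1]`

On one side of this reaction stands a chain of three atoms, C9, N7 and S3, with a group on C9, a formal positive charge on N7 and a formal negative charge on S3. One example is `FC(F)(F)[C:9]#[N+:7][S-:3]`, where the group on C9 is trifluoromethyl. On the other side stands `[CH:1]#[C:4]C(F)(F)F`, the same molecule in every member: a triple bond between C4 and C1, with a trifluoromethyl group on C4 and a hydrogen on C1. The group on C9 sits directly on a reacting atom, as does the trifluoromethyl group on C4.

Which bonds are made? The whole step is `FC(F)(F)[C:9]#[N+:7][S-:3].FC(F)(F)[C:4]#[CH:1]>>FC(F)(F)[c:9]1[n:7][s:3][cH:1][c:4]1C(F)(F)F`. C9-C4 forms, and S3-C1 forms. The drawn product holds a five-membered ring, with nitrogen and sulfur side by side in it.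

What differs from member to member? Only the group on C9. Alongside the trifluoromethyl member stand `CC(C)(C)[C:9]#[N+:7][S-:3]` with a tert-butyl group, `Fc1cc(F)cc([C:9]#[N+:7][S-:3])c1` with a 3,5-difluorophenyl group, `C[C:9]#[N+:7][S-:3]` with a methyl group and `Fc1c(F)c(F)c([C:9]#[N+:7][S-:3])c(F)c1F` with a pentafluorophenyl group. As drawn, they fall into two sets. In the trifluoromethyl, tert-butyl and methyl members, C9 carries a saturated carbon; in the 3,5-difluorophenyl and pentafluorophenyl members, it carries a carbon of a fluorinated ring. Fluorine runs across this division. The trifluoromethyl group has it on the carbon attached to C9, the pentafluorophenyl group on every free ring position, and the 3,5-difluorophenyl group on two ring positions that do not neighbour the point of attachment. The tert-butyl and methyl groups hold none.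

How high is the barrier for each group? The level is ωB97M-V/def2-TZVP//B3LYP-D3(BJ)/def2-SVP in the gas phase and the energies are given in electronic energy, unless something else is named; a barrier is counted from the separated molecules. Set side by side, the barrier in electronic energy above the separated molecules at ωB97M-V/def2-TZVP//B3LYP-D3(BJ)/def2-SVP in the gas phase for the tert-butyl member, 7.9 kcal/mol, is higher than that for the trifluoromethyl member, 5.7 kcal/mol. The next pair draws one member from each set: the barrier in electronic energy above the separated molecules at ωB97M-V/def2-TZVP//B3LYP-D3(BJ)/def2-SVP in the gas phase for the 3,5-difluorophenyl member, 6.6 kcal/mol, and that for the methyl member, 5.8 kcal/mol, are about the same. The remaining member has a 5.0 kcal/mol barrier in electronic energy above the separated molecules at ωB97M-V/def2-TZVP//B3LYP-D3(BJ)/def2-SVP in the gas phase for the pentafluorophenyl member. All five sit inside a range of 2.9 kcal/mol between the lowest and the highest value of the barrier in electronic energy above the separated molecules at ωB97M-V/def2-TZVP//B3LYP-D3(BJ)/def2-SVP in the gas phase in the series.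

Where along the path do the members stand at the saddle point? A measure of bonding is needed here. The bond orders are of Wiberg's kind, in the IAO basis, at B3LYP-D3(BJ)/def2-SVP. The transition state is early in all five members.

How long is the forming bond at C9? In rising order of the length of C9-C4 at the transition state: the pentafluorophenyl member, 2.40 Å, and the trifluoromethyl member, 2.40 Å, and the methyl member, 2.41 Å, and the 3,5-difluorophenyl member, 2.42 Å, about the same; the tert-butyl member, 2.52 Å.

And the other new bond, at S3? In rising order of the length of S3-C1 at the transition state: the tert-butyl member, 2.56 Å; the 3,5-difluorophenyl member, 2.62 Å, and the pentafluorophenyl member, 2.64 Å, and the methyl member, 2.65 Å, about the same; the trifluoromethyl member, 2.75 Å.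

How evenly do the two bonds change? In rising order of the synchronicity at the transition state: the tert-butyl member, 0.82, and the 3,5-difluorophenyl member, 0.86, and the pentafluorophenyl member, 0.86, and the methyl member, 0.87, about the same; the trifluoromethyl member, 0.97. Bond by bond, S3-C1 and C9-C4 are about equally far along at the transition state of the trifluoromethyl member. For the tert-butyl member, C9-C4 stands at 15% of its change in bond order at the transition state of the tert-butyl member, and S3-C1 stands at 22% of its change in bond order.

Now the energy of the whole change, from the separate molecules to the closed ring. In rising order of the reaction energy in electronic energy between the separate, relaxed molecules of the two sides at ωB97M-V/def2-TZVP//B3LYP-D3(BJ)/def2-SVP in the gas phase: the trifluoromethyl member, -101.9 kcal/mol; the pentafluorophenyl member, -95.2 kcal/mol; the 3,5-difluorophenyl member, -93.1 kcal/mol, and the methyl member, -92.8 kcal/mol, about the same; the tert-butyl member, -88.9 kcal/mol.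

Does the reaction energy go along with the barrier here?

Among the five members, in every pair that differs in both, the lower barrier in electronic energy above the separated molecules at ωB97M-V/def2-TZVP//B3LYP-D3(BJ)/def2-SVP in the gas phase goes with the lower reaction energy between the separate, relaxed molecules of the two sides.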